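Bonds to make and break, from the step `C[C:1](=[O:2])[O:3][CH2:8][CH2:6]c1ccco1>>C[C:1]([OH:2])=[O:3].c1coc([CH:6]=[CH2:8])c1`: H6-O2 is the new bond, and H6-C6 and C8-O3 are the two that break.

The step drawn here, read from left to right, is an ester pyrolysis (syn elimination of an acid from a carboxylic or carbonic ester).

Who is who in the reactant `C[C:1](=[O:2])[O:3][CH2:8][CH2:6]c1ccco1`, an acetate ester. C1 is the carbonyl carbon: it carries a methyl group, a double bond to O2 and a single bond to O3. O3 is the ester oxygen and links C1 to C8, a methylene carbon. C8 is bonded to C6, the other carbon of the two-carbon chain. C6 carries the furan ring, attached through a ring carbon next to the ring oxygen, and it has two hydrogens, one of which is H6. The furan ring has five members, four carbons and one oxygen, and none of them is labelled. H6 is on C6 and O3 is on C8, so the hydrogen and the oxygen that both lose their bonds stand on neighbouring carbons.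

Three bonds change order as well. C6-C8 rises to a double bond. O3-C1 rises to a double bond. C1-O2 drops to a single bond. At the saddle point the reacting atoms form a ring of six atoms: C1, O2, H6, C6, C8 and O3.

Two molecules result: acetic acid `C[C:1](=[O:3])[OH:2]`, whose new hydroxyl group is O2 with the former H6, and `[CH2:8]=[CH:6]c1ccco1`, where the furan ring now bears a vinyl group, with one hydrogen left on C6 and C8 as its methylene end.

Counted from the reactant at its lowest located minimum; in this class one molecule passes through the saddle point; all at B3LYP-D3(BJ)/def2-SVP in the gas phase, the geometries and harmonic frequencies too.

Zero-point energy is what a molecule's vibrations keep at absolute zero; a barrier takes in its change from starting point to saddle point.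

The barrier goes from 45.7 kcal/mol in electronic energy to 41.0 kcal/mol with zero-point energy: by -4.7 kcal/mol.

208 reactions of the class are counted: their median correction is -4.7 kcal/mol, and four of five run from -5.1 kcal/mol to -4.2 kcal/mol.

Taking 4.7 kcal/mol off the electronic barrier of each of these reactions gave the one with zero-point energy to within 0.5 kcal/mol in at least four cases in five: the margin to keep.

Here: 45.7 kcal/mol less 4.7 kcal/mol leaves 41.0 kcal/mol, against 41.0 kcal/mol computed: 0.0 kcal/mol apart, inside the margin.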